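`[CH2:1]=[CH:3][CH:5]=[CH2:7].c1coc(C[CH:4]=[O:9])c1`

What does one methyl group on C1 do to the barrier when a diene and an aldehyde close a ring?

Let us begin with the drawing, and with what sits on the atoms that react. The hydrogen member is `[CH2:1]=[CH:3][CH:5]=[CH2:7].c1coc(C[CH:4]=[O:9])c1>>c1coc(C[C@H:4]2[CH2:1][CH:3]=[CH:5][CH2:7][O:9]2)c1`. C1 and C7 are the two methylene ends of the diene `[CH2:1]=[CH:3][CH:5]=[CH2:7]`, with C3 and C5 between them. C4 is the carbonyl carbon of the aldehyde `[O:9]=[CH:4]Cc1ccco1`, O9 is its oxygen, and C4 carries a methylene link to a furan ring. The two new bonds are C1-C4 and C7-O9, and they close the ring of `[CH:5]1=[CH:3][CH2:1][C@H:4](Cc2ccco2)[O:9][CH2:7]1`. C3-C5 rises to a double bond. C1-C3, C5-C7 and C4-O9 each drop to a single bond.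

The methyl member is `C/[CH:1]=[CH:3]/[CH:5]=[CH2:7].c1coc(C[CH:4]=[O:9])c1>>C[C@H:1]1[CH:3]=[CH:5][CH2:7][O:9][C@@H:4]1Cc1ccco1`. The one change is a methyl group on C1 in place of a hydrogen. C1 is an atom that forms a new bond, and its partner C4 bears the group with the furan ring.

What could one say from the structures alone? The forecaster reasoned that a methyl on C1 should push electrons into the diene. It reasoned that the methyl should also ease the positive charge building at C1. It thought that this electronic help would bring the barrier down. The forecaster expected a mild cost from the methyl standing near the group on C4. The forecaster judged that this cost would erode part of the help. The forecaster concluded that the methyl member would have the lower barrier by a small margin.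

The level is ωB97M-V/def2-TZVP//B3LYP-D3(BJ)/def2-SVP in the gas phase, the energies are given in electronic energy and a barrier is counted from the separated molecules, unless something else is named. The members are compared by their exo transition states, and the endo ones are left out. The blind forecast that the methyl member would have the lower barrier does not hold: the barrier in electronic energy above the separated molecules at ωB97M-V/def2-TZVP//B3LYP-D3(BJ)/def2-SVP in the gas phase for the methyl member, 27.7 kcal/mol, is higher than that for the hydrogen member, 24.7 kcal/mol. As to the size, the blind forecast of 1.2 kcal/mol for the gap by which the methyl member would lie below the other, both barriers taken in electronic energy above the separated molecules at ωB97M-V/def2-TZVP//B3LYP-D3(BJ)/def2-SVP in the gas phase, came out 4.2 kcal/mol too large. In the calculation, the barrier in electronic energy above the separated molecules at ωB97M-V/def2-TZVP//B3LYP-D3(BJ)/def2-SVP in the gas phase of the methyl member lies 3.0 kcal/mol above that of the hydrogen member.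

Now to the two transition states, one bond at a time. The methyl stands on C1, and the bond to ask about next is C1-C4. C1-C4 at the transition state of the methyl member, 2.11 Å, is longer than that bond at the transition state of the hydrogen member, 2.05 Å. Then comes the other new bond, C7-O9, at the opposite end of the diene. C7-O9 at the transition state of the hydrogen member, 2.05 Å, is longer than that bond at the transition state of the methyl member, 1.98 Å.

Lengths are one way to follow a forming bond. By bond order is meant the Wiberg bond order in the IAO basis, at B3LYP-D3(BJ)/def2-SVP. On that scale, the mean share of their change in bond order that the two forming bonds have made at the transition state of the hydrogen member, 41%, and that at the transition state of the methyl member, 42%, are about the same. How evenly do the two bonds change? The synchronicity at the transition state of the hydrogen member, 0.86, is smaller than that at the transition state of the methyl member, 0.95. Where does each transition state stand on the path? The transition state is central in both members. And where does the step end? The reaction energy in electronic energy between the separate, relaxed molecules of the two sides at ωB97M-V/def2-TZVP//B3LYP-D3(BJ)/def2-SVP in the gas phase for the methyl member, -27.5 kcal/mol, is higher than that for the hydrogen member, -29.4 kcal/mol. For a second view of the barriers, the barrier in electronic energy above the separated molecules at B3LYP-D3(BJ)/def2-SVP in the gas phase for the methyl member, 22.6 kcal/mol, is higher than that for the hydrogen member, 19.4 kcal/mol.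

Which C1-C4 distance at the transition state goes with the lower barrier in this pair?

In this pair the lower barrier in electronic energy above the separated molecules at ωB97M-V/def2-TZVP//B3LYP-D3(BJ)/def2-SVP in the gas phase goes with the shorter C1-C4 distance at the transition state.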